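`CN1CCC[C@H]1COc1cncc(-c2ccccc2[CH:7]=[O:1])c1.[IrH+:4]<-1<-2<-3<-4<-5([N:6](S(c6ccc(cc6)C)(=O)=O)CC[NH2:3]1)<-[c]1([c]5([c]2([c]3(C)[c-]41C)C)C)C`

Next to the metal sit a hydride, H4, and the nitrogens N3 and N6, which are joined to each other through a chain of carbons, and N3 carries H3 along with one other hydrogen. Here is the whole step: `CN1CCC[C@H]1COc1cncc(-c2ccccc2[CH:7]=[O:1])c1.[IrH+:4]<-1<-2<-3<-4<-5([N:6](S(c6ccc(cc6)C)(=O)=O)CC[NH2:3]1)<-[c]1([c]5([c]2([c]3(C)[c-]41C)C)C)C>>CN1CCC[C@H]1COc1cncc(-c2ccccc2[CH2:7][OH:1])c1.[Ir+:4]<-1<-2<-3<-45([NH:3]CC[N:6]5S(=O)(c5ccc(cc5)C)=O)<-[c]5(C)[c]4([c]3([c-]1(C)[c]25C)C)C`. What happens here is the reduction of a carbonyl group by an iridium hydride and the amine bound beside it. In the starting complex Ir4 bears pentamethylcyclopentadienyl and a tosylated ethylenediamine. The partner carries the aldehyde: C7 is bonded to O1 and to a benzene ring, that benzene ring is bonded to a pyridine ring, and the pyridine ring bears an ether oxygen leading through one methylene to a saturated five-membered ring with a methylated nitrogen. Behind coordinates and energies stands OrbMol v2, a neural network potential. As drawn, C7-H4 and O1-H3 form, and Ir4-H4 and N3-H3 break. The drawn product is a benzylic alcohol, and the metal keeps N3, N6 and its ring ligand, with N3 now bearing one hydrogen.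

The drawing leaves some things open. Does the system carry a net charge? The whole is neutral, as the charges drawn on the metal and on its ring cancel. Do the two molecules drift apart at either end of the step? At the start and at the end the two drawn molecules make up one complex. How does the aldehyde sit against the ring on the metal? The aromatic ring on C7 points away from the ring ligand of Ir4, and the opposite arrangement was not computed. Do hydride and proton cross in one go, or does one wait for the other? The hydride still bridges metal and carbon at the transition state, nearer to carbon, while the proton is on the move. How far has H3 got toward O1 at that point? No length is given for O1-H3 in the transition structure, where the method is less sure.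

Now the shape at the three points. Follow H4 first. Ir4-H4 moves from 1.60 Å in the reactant form to 1.93 Å at the saddle. At the transition state the angle Ir4-H4-C7 comes to 141°. C7-H4 is 1.23 Å at the transition state and 1.10 Å in the product form. Now follow H3. In the reactant form N3-H3 is 1.02 Å, at the transition state 1.12 Å, and in the product form O1-H3 reads 0.98 Å. Then the aldehyde group. In the reactant form O1-C7 is 1.21 Å, at the transition state 1.32 Å, in the product form 1.41 Å. Last, the diamine around the metal. At the transition state Ir4-N3 reads 2.10 Å; it is 2.15 Å in the reactant form and 1.97 Å in the product form. In the reactant form Ir4-N6 is 2.11 Å, at the transition state 2.08 Å, in the product form 2.03 Å.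

On to the energies. OrbMol v2 was fitted to ωB97M-V/def2-TZVPD, and a small network trained at this level on similar steps corrected its electronic energies. Zero-point energy is not part of the electronic energies, while a hydrogen moves in this step. Gas-phase electronic energy is meant, measured from the first minimum. The step has to cross a 16.4 kcal/mol barrier. One conformer and arrangement of the partners was followed, and a lower one is not ruled out. The step ends 2.1 kcal/mol above its start. Just this one step of the cycle was computed.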